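`COC(=O)O[C:3]1=[CH:4][C@H:2](c2ccccc2)[S:1](=O)(=O)[CH2:8]1>>COC(=O)O[C:3](/[CH:4]=[CH:2]/c1ccccc1)=[CH2:8].O=[S:1]=O`

`N#CC[C:3]1=[CH:4][C@H:2](c2ccccc2)[S:1](=O)(=O)[CH2:8]1>>N#CC[C:3](/[CH:4]=[CH:2]/c1ccccc1)=[CH2:8].O=[S:1]=O`

Taken from left to right as drawn, each of the two reactions is a cheletropic loss of sulfur dioxide from a 3-sulfolene to a diene.

The methoxycarbonyloxy member and the cyanomethyl member share their ring: on the left-hand side of each stands one molecule, a five-membered ring of S1, C2, C4, C3 and C8, with two oxygen atoms on S1, a phenyl ring and a stereocentre at C2, and a double bond between C3 and C4. The right-hand side of each holds two molecules: sulfur dioxide, which contains S1, and an open-chain diene, whose chain runs C2, C4, C3, C8 with the phenyl ring on its end carbon C2. The bonds C2-S1 and C8-S1 break, which opens the ring and removes the stereocentre at C2. C4-C3 drops to a single bond. C2-C4 rises to a double bond, with the phenyl ring and C3 drawn trans across it. C3-C8 rises to a double bond, with a methylene end at C8.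

One group is changed. C3 carries a methoxycarbonyloxy group in the methoxycarbonyloxy member, bound through a singly bonded oxygen atom, and a cyanomethyl group in the cyanomethyl member, bound through its methylene carbon. On both sides the group stands on C3, an atom whose bonds to C4 and C8 change, and next to C4 and C8. C3 has no bond to S1 or C2. On the right-hand side, C3 is an inner carbon of the diene.

The same structures, optimised at B3LYP-D3(BJ)/def2-SVP, are used for both kinds of energy, and the harmonic frequencies come from that level; a reaction energy is, for both members, the difference between the separate, relaxed molecules of the two sides, left-hand side subtracted from right-hand side; two reaction energies within 1.0 kcal/mol of each other are too close to call; otherwise the more negative one is named as the lower; the level B3LYP-D3(BJ)/def2-SVP and the gas phase are common to the four reaction energies; the conditions behind a free energy are an ideal gas at 1 atm for each molecule, and 298.15 K; both reactions split one molecule into two; the entropy gained with the new free motion enters only the free energy, with a minus sign.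

In electronic energy, 3.5 kcal/mol is computed as the reaction energy of the methoxycarbonyloxy member, 3.8 kcal/mol as that of the cyanomethyl member; neither is named as the lower, since 0.3 kcal/mol is too close to call.

For the reaction energy in free energy the calculation returns -13.2 kcal/mol for the methoxycarbonyloxy member and -12.1 kcal/mol for the cyanomethyl member: the methoxycarbonyloxy member is lower in reaction energy by 1.1 kcal/mol.

The difference, the cyanomethyl member's reaction energy less the methoxycarbonyloxy member's, is what a formal exchange would cost or give: the cyanomethyl member's reaction forwards together with the methoxycarbonyloxy member's backwards.

Between electronic energy and free energy the shifts in reaction energy are -16.7 kcal/mol for the methoxycarbonyloxy member, -15.9 kcal/mol for the cyanomethyl member; the difference between the two changes by 0.8 kcal/mol, from +0.3 kcal/mol to +1.1 kcal/mol.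

For 406 counted pairs from 286 reactions of the class, a pair's difference changes by a median of 0.5 kcal/mol, against 16.4 kcal/mol for a reaction energy alone, both as sizes; in eight pairs out of ten the change is 1.0 kcal/mol or less; a lower member is named in electronic energy in 299 pairs; in free energy that member stays lower in 274, gives way in none, and the call is too close in 25; this pair is one of the pairs counted for the class.

If a pair is a new one of this class, no correction is applied: the difference in electronic energy is taken over in free energy, and eight times out of ten that misses by 1.0 kcal/mol or less; in 274 of the 299 ranked pairs the lower member stays the same; one reaction energy alone shifts by 16.4 kcal/mol in the median, at least double the 0.5 kcal/mol of a difference; the 1.0 kcal/mol reflects how the differences scatter, not how accurate the harmonic treatment is.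

This pair's own difference changes by 0.8 kcal/mol between the two settings, within the rule's 1.0 kcal/mol; in electronic energy no lower member can be named, while in free energy the methoxycarbonyloxy member lies lower.

How often such an estimate holds was counted on some computed cases of the class; for further cases it may hold less often.

The electronic reaction energies are better taken from ωB97M-V/def2-TZVP, which on the same geometries gives +14.0 kcal/mol for the methoxycarbonyloxy member and +13.3 kcal/mol for the cyanomethyl member. In free energy, by the same corrections as above, they become -2.7 kcal/mol for the methoxycarbonyloxy member and -2.6 kcal/mol for the cyanomethyl member, so there the two reaction energies are too close to rank.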